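The question is how high the barrier of the step below stands, and what that height depends on. In `CC[C:3]1=[CH:6][CH:9]=[CH:4]C1`, a five-membered ring, C3 carries the ethyl group and is doubly bonded to C6, while C4 is doubly bonded to C9. C3 and C4 both flank the ring methylene. In `CCC[CH:8]=[O:1]`, C8 carries the propyl chain and one hydrogen, and is doubly bonded to O1. The step as drawn runs `CC[C:3]1=[CH:6][CH:9]=[CH:4]C1.CCC[CH:8]=[O:1]>>CCC[C@H:8]1[C@@H:4]2C[C@@:3](CC)([CH:6]=[CH:9]2)[O:1]1`. The step drawn here, read from left to right, is a hetero-Diels-Alder reaction of a diene with a heterodienophile. Two bonds form, C4-C8 and C3-O1. C8-O1, C4-C9 and C6-C3 drop to single bonds, and C9-C6 rises to a double bond. The reacting atoms form a ring of six atoms at the transition state, and this path is the endo one, with propyl as the reference group.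

The forecaster reasoned that a plain aldehyde was a poor dienophile. It thought that the carbonyl pi bond was strong and that no withdrawing group lowered the empty orbital. The forecaster concluded that the forming bonds would have to be quite advanced before much stabilization came. It expected a barrier above that of an all-carbon reaction of the ring with an activated alkene. For the overall energy, the forecaster reasoned that two pi bonds were traded for two sigma bonds. It expected a gain smaller than in a carbon-only case because of the strong carbonyl pi bond and the bridged product. The forecaster thought the tertiary ether carbon would help somewhat. It concluded that the step would release energy.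

Here the level is ωB97M-V/def2-TZVP//B3LYP-D3(BJ)/def2-SVP in the gas phase, energies are told in electronic energy and a barrier is measured from the separated molecules, save where something else is named. The saddle point has a barrier that comes to 18.5 kcal/mol above the separated molecules, in electronic energy at ωB97M-V/def2-TZVP//B3LYP-D3(BJ)/def2-SVP in the gas phase. The blind forecast of 26.0 kcal/mol for the barrier in electronic energy above the separated molecules at ωB97M-V/def2-TZVP//B3LYP-D3(BJ)/def2-SVP in the gas phase turned out 7.5 kcal/mol too high.

The first term to bring in is zero-point energy. Zero-point energy is the vibrational energy that a molecule keeps even in its lowest vibrational state. With this term the step has a barrier that comes to 20.7 kcal/mol above the separated molecules, in electronic energy with zero-point energy at ωB97M-V/def2-TZVP//B3LYP-D3(BJ)/def2-SVP in the gas phase. The next kind of energy brings a barrier that comes to 19.9 kcal/mol above the separated molecules, in enthalpy at ωB97M-V/def2-TZVP//B3LYP-D3(BJ)/def2-SVP in the gas phase. The step then shows a barrier that comes to 33.8 kcal/mol above the separated molecules, in free energy (harmonic, 1 atm) at ωB97M-V/def2-TZVP//B3LYP-D3(BJ)/def2-SVP in the gas phase. The treatment of the low modes brings a barrier that comes to 34.4 kcal/mol above the separated molecules, in free energy (low modes after Grimme, 1 atm) at ωB97M-V/def2-TZVP//B3LYP-D3(BJ)/def2-SVP in the gas phase. The change of standard state gives a barrier that comes to 32.5 kcal/mol above the separated molecules, in free energy (low modes after Grimme, 1 M) at ωB97M-V/def2-TZVP//B3LYP-D3(BJ)/def2-SVP in the gas phase. Its harmonic counterpart is a barrier that comes to 31.9 kcal/mol above the separated molecules, in free energy (harmonic, 1 M) at ωB97M-V/def2-TZVP//B3LYP-D3(BJ)/def2-SVP in the gas phase.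

The starting point of the count can change as well. The other zero is the minimum at the reactant end of the path. From that minimum the step has a barrier that comes to 22.9 kcal/mol above the complex of the two partners, in electronic energy at ωB97M-V/def2-TZVP//B3LYP-D3(BJ)/def2-SVP in the gas phase. The same saddle point also has a barrier that comes to 26.3 kcal/mol above the complex of the two partners, in free energy (low modes after Grimme, 1 atm) at ωB97M-V/def2-TZVP//B3LYP-D3(BJ)/def2-SVP in the gas phase.

On the reaction energy, the blind forecast of -12.0 kcal/mol for the reaction energy in electronic energy between the separate, relaxed molecules of the two sides at ωB97M-V/def2-TZVP//B3LYP-D3(BJ)/def2-SVP in the gas phase turned out 1.2 kcal/mol too high, which counts as a hit. The step has a -13.2 kcal/mol reaction energy between the separate, relaxed molecules of the two sides, in electronic energy at ωB97M-V/def2-TZVP//B3LYP-D3(BJ)/def2-SVP in the gas phase. The path shows a -8.6 kcal/mol reaction energy between the minima at the two ends of the path, in electronic energy at ωB97M-V/def2-TZVP//B3LYP-D3(BJ)/def2-SVP in the gas phase. The calculation also reports a -4.4 kcal/mol reaction energy between the minima at the two ends of the path, in electronic energy at B3LYP-D3(BJ)/def2-SVP in the gas phase.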